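The forecaster thought of `C[CH2:9][OH:6].CC(C)(N)[CH:3]=[CH2:1]>>C[CH3:9].CC(C)(N)[CH:3]1[O:6][CH2:1]1` as one cyclic exchange of bonds. Partner A is `C[CH2:9][OH:6]`, which bears O6, H6 and C9, and partner B is `[CH2:1]=[CH:3]C(C)(C)N`, which bears C1 and C3.

I read the drawn bonds before anything else. C9-O6 breaks. O6-H6 breaks. C9-H6 forms, and this closes ethane. C3-O6 forms and C1-O6 forms. C3-C1 drops to a single bond. That makes three bonds that form and two that break. C3 is the alkene carbon joined to the tertiary carbon with the amino group and two methyl groups. C1 is the methylene end of the alkene. The epoxide on the right holds a three-membered ring.

Now I follow the forecaster's line. The forecaster reasoned that O6 would have to stay in contact with C9 and H6 while reaching for C1 and C3. The forecaster thought the forming carbon-oxygen bonds would still be long and the breaking bonds would already be stretched. The forecaster reasoned that two strong bonds and the alkene pi bond would be sacrificed for one carbon-hydrogen bond and two ring carbon-oxygen bonds. The forecaster concluded that the step would be moderately endothermic. The forecaster reasoned that the saddle point should resemble products more than reactants. The forecaster expected O6 to be largely transferred by then and H6 to be on its way to C9. The forecaster guessed a figure for the barrier from the many bonds reorganising with no catalyst present. The forecaster pictured C3-O6 as longer than a ring bond yet within bonding reach. The forecaster pictured O6-H6 as stretched past its equilibrium value. The forecaster concluded that the transition state would lie late.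

I turn to the calculation now. My plan is fixed: energies, then lengths, then charges, then bond progress. I need one convention before any energy. The level is ωB97M-V/def2-TZVP//B3LYP-D3(BJ)/def2-SVP in the gas phase and the energies are given in electronic energy, unless something else is named; a barrier is counted from the separated molecules.

I begin with the two ends of the step. Reactants and products stand apart by a reaction energy of 4.1 kcal/mol in electronic energy between the separate, relaxed molecules of the two sides at ωB97M-V/def2-TZVP//B3LYP-D3(BJ)/def2-SVP in the gas phase.

Now the saddle point. What does each partner pay to distort, and what comes back between the two? The 95.2 kcal/mol of electronic energy to distort partner A, the 1.3 kcal/mol of electronic energy to distort partner B and the electronic interaction energy of -12.6 kcal/mol between them add up to the barrier of 83.9 kcal/mol in electronic energy above the separated molecules at B3LYP-D3(BJ)/def2-SVP in the gas phase.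

I still want the height across all three levels. With the saddle point and the minima on both sides kept as optimised at B3LYP-D3(BJ)/def2-SVP, the barrier in electronic energy above the separated molecules in the gas phase comes to 83.9 kcal/mol at B3LYP-D3(BJ)/def2-SVP, 96.7 kcal/mol at M06-2X/def2-TZVP and 93.8 kcal/mol at ωB97M-V/def2-TZVP. The blind forecast of 92.0 kcal/mol for the barrier in electronic energy above the separated molecules at ωB97M-V/def2-TZVP//B3LYP-D3(BJ)/def2-SVP in the gas phase lies 1.8 kcal/mol under the calculated value and counts as a hit.

I commit to the geometry next, one bond at a time. The finished ring has C3-O6 measuring 1.42 Å at the product end of the path, and the saddle point has C3-O6 measuring 2.11 Å at the transition state. The forecast of 1.95 Å for C3-O6 is 0.16 Å shorter than the calculated value. The other ring bond comes straight behind it in my list. C3-O6 at the transition state, 2.11 Å, and C1-O6, 2.08 Å, are about the same.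

I move over to the hydrogen. The start of the path has O6-H6 measuring 0.97 Å at the reactant end of the path, and the saddle point has O6-H6 measuring 1.11 Å at the transition state. The forecast of 1.35 Å for O6-H6 is 0.24 Å longer than the calculated value.

Two bonds remain on my list. The ethanol end has C9-O6 measuring 1.42 Å at the reactant end of the path, and the optimised saddle point has C9-O6 measuring 2.13 Å at the transition state. For the new bond on C9, the saddle point shows C9-H6 measuring 1.34 Å, and the path closes with C9-H6 measuring 1.10 Å at the product end of the path.

Lengths are one measure, and I want a second one. By bond order is meant the Wiberg bond order in the IAO basis, by charge the IAO charge, at B3LYP-D3(BJ)/def2-SVP.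

Charge comes next, since two molecules are trading atoms here. Partner A has taken up 0.25 e of charge at the transition state, and partner B has given up 0.25 e of charge at the transition state. The atom I watch is the ethyl carbon, with C9 with a charge of -0.02 e at the reactant end of the path beside C9 with a charge of -0.26 e at the transition state.

Now the progress of each bond. On the ring side, C3-O6 has covered 29% of the way to its product bond order, and C1-O6 has covered 30% of the way to its product bond order. On the ethanol side, C9-O6 has covered 57% of the way to its product bond order. Then the two hydrogen contacts: O6-H6 has covered 36% of the way to its product bond order, and C9-H6 has covered 38% of the way to its product bond order. At the transition state, C9-H6 is less advanced than C9-O6. For the two breaking bonds, the bond order of C9-O6 at the transition state, 0.43, is smaller than that of O6-H6, 0.54.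

I take the step as a whole now. On average the several forming and breaking bonds stand at 38% of their change in bond order at the transition state. The calculation adds a synchronicity of 0.87 at the transition state. Along the path the bonds change in one stage. The blind forecast that the transition state would be late does not hold: the saddle point is early.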